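Start with the ring of atoms in which the bonds change, here in `CO[c:3]1o[cH:9][cH:4][cH:2]1.Brc1ccc(C[CH:8]=[O:5])cc1>>CO[C@:3]12O[C@H:9]([CH:4]=[CH:2]1)[O:5][C@@H:8]2Cc1ccc(Br)cc1`: at the transition state it has six members, C3, C2, C4, C9, O5 and C8, and the shape is endo. On the left stand a furan with a methoxy group on C3, its ring oxygen joining C3 to C9, and an aldehyde whose carbon C8 carries a methylene linked to a bromophenyl ring. Two bonds form: C3-C8 joins the aldehyde carbon to the methoxy-bearing carbon, and C9-O5 joins the aldehyde oxygen to the other ring carbon next to the furan oxygen. C8-O5, C3-C2 and C4-C9 each drop to a single bond, and C2-C4 rises to a double bond. The step drawn here, read from left to right, is a hetero-Diels-Alder reaction of a diene with a heterodienophile.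

For a chemist planning this step, two things are open. How high is the barrier? And how much does that number depend on the level used? The saddle point and the minima on both sides were optimised at B3LYP-D3(BJ)/def2-SVP, and each of the other levels is a single point on those geometries. The level is B3LYP-D3(BJ)/def2-SVP in the gas phase, the energies are given in electronic energy and a barrier is counted from the separated molecules, unless something else is named.

The number to hold the others against is a 20.7 kcal/mol barrier in electronic energy above the separated molecules at B3LYP-D3(BJ)/def2-SVP in the gas phase. The first single point returns a 29.6 kcal/mol barrier in electronic energy above the separated molecules at B3LYP/6-31G(d)//B3LYP-D3(BJ)/def2-SVP in the gas phase. Staying on that basis set, the next one shows a 20.3 kcal/mol barrier in electronic energy above the separated molecules at M06-2X/6-31G(d)//B3LYP-D3(BJ)/def2-SVP in the gas phase. Back on the basis set of the geometry, the calculation gives a 17.7 kcal/mol barrier in electronic energy above the separated molecules at PBE0-D3(BJ)/def2-SVP//B3LYP-D3(BJ)/def2-SVP in the gas phase. The last single point shows a 22.2 kcal/mol barrier in electronic energy above the separated molecules at ωB97X-D/def2-SVP//B3LYP-D3(BJ)/def2-SVP in the gas phase.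

What about the two sides of the equation, the starting molecules against the bicyclic product? The geometry's own level puts this at a 0.9 kcal/mol reaction energy in electronic energy between the separate, relaxed molecules of the two sides at B3LYP-D3(BJ)/def2-SVP in the gas phase. The single points, in the same sequence, begin with a 9.1 kcal/mol reaction energy in electronic energy between the separate, relaxed molecules of the two sides at B3LYP/6-31G(d)//B3LYP-D3(BJ)/def2-SVP in the gas phase and a -5.7 kcal/mol reaction energy in electronic energy between the separate, relaxed molecules of the two sides at M06-2X/6-31G(d)//B3LYP-D3(BJ)/def2-SVP in the gas phase. Then come a -6.3 kcal/mol reaction energy in electronic energy between the separate, relaxed molecules of the two sides at PBE0-D3(BJ)/def2-SVP//B3LYP-D3(BJ)/def2-SVP in the gas phase and a -3.0 kcal/mol reaction energy in electronic energy between the separate, relaxed molecules of the two sides at ωB97X-D/def2-SVP//B3LYP-D3(BJ)/def2-SVP in the gas phase.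

Now back to the barrier, with each single point held against the geometry's own level. To begin, set against B3LYP-D3(BJ)/def2-SVP, B3LYP/6-31G(d)//B3LYP-D3(BJ)/def2-SVP raises the barrier, counted from the separated molecules, by 8.9 kcal/mol; both barriers are in electronic energy in the gas phase. Next, set against B3LYP-D3(BJ)/def2-SVP, M06-2X/6-31G(d)//B3LYP-D3(BJ)/def2-SVP moves the barrier, counted from the separated molecules, by 0.4 kcal/mol: the two values count as about the same; both barriers are in electronic energy in the gas phase. For the third single point, set against B3LYP-D3(BJ)/def2-SVP, PBE0-D3(BJ)/def2-SVP//B3LYP-D3(BJ)/def2-SVP lowers the barrier, counted from the separated molecules, by 3.0 kcal/mol; both barriers are in electronic energy in the gas phase. Finally, set against B3LYP-D3(BJ)/def2-SVP, ωB97X-D/def2-SVP//B3LYP-D3(BJ)/def2-SVP raises the barrier, counted from the separated molecules, by 1.5 kcal/mol; both barriers are in electronic energy in the gas phase.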